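The problem as it is set: two molecules, `CC(C)=NCO` and `C=O`, are to give one product in a single step, `C[C:5](C)=[N:2][CH2:8]O.[O:7]=[CH2:1]>>C[C:5](C)([N:2]1[O:7][CH2:1]1)[CH2:8]O`. How high is the barrier, and which of C1-N2 and C5-C8 is further along at the transition state? For the convention of the answer, the level is B3LYP-D3/TZVP in the gas phase and the energies are given in electronic energy, unless something else is named; a barrier is counted from the separate reactants, each as the data set optimised it on its own. The energies are the RGD1 data set's own, at B3LYP-D3/TZVP; the set assigned the saddle point to this reaction with a trained classifier and reports no path followed from it at a DFT level; bond orders and charges are ours, at B3LYP-D3(BJ)/def2-SVP on the data set's geometries.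

What has to be known to begin with? Which bonds change, and that can be read off the structures. In the reactants N2 is doubly bonded to C5, which carries two methyl groups, and singly bonded to the hydroxymethyl carbon C8; C1 and O7 are the carbonyl group of the second molecule. In the product N2, O7 and C1 make up a three-membered ring, and C8 sits on C5. So C1-N2 forms, N2-O7 forms, C5-C8 forms and C8-N2 breaks. C5-N2 drops to a single bond, and C1-O7 drops to a single bond as well. Four bonds are made or broken, all but C5-C8 at one nitrogen atom.

What would one say about the height of the barrier with the structures alone? The forecaster reasoned that one transition state has to do two unrelated jobs, a ring closure and a carbon shift. It reasoned that the imine nitrogen is a weak nucleophile and the carbonyl partner a moderate electrophile, so that the ring closure alone would demand much distortion. The forecaster thought that the methyl groups on C5 and the hydroxyl group on C8 would help somewhat but could not compensate. The barrier was therefore expected to lie above that of a simple cycloaddition.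

For this case the calculation gives a 74.4 kcal/mol barrier in electronic energy at B3LYP-D3/TZVP in the gas phase (above the separate reactants, each as the data set optimised it on its own). On the height of the barrier, the blind forecast of 62.0 kcal/mol for the barrier in electronic energy at B3LYP-D3/TZVP in the gas phase (above the separate reactants, each as the data set optimised it on its own) came out 12.4 kcal/mol too low. What stands on the other side of the saddle point? The calculation gives a reaction energy of 31.3 kcal/mol in electronic energy at B3LYP-D3/TZVP in the gas phase (between the molecules of the two sides, each as the data set optimised it on its own). For the way back it gives a reverse barrier of 43.2 kcal/mol in electronic energy at B3LYP-D3/TZVP in the gas phase (above the product as the data set optimised it on its own).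

What should the saddle point look like? The forecaster pictured C8 roughly between N2 and C5, so that the new carbon-carbon bond would be only partly made. It reasoned that the nitrogen-oxygen bond is the least favourable part of the ring and should still be long.

The calculated saddle point shows 2.12 Å for C5-C8 and 1.55 Å for C1-N2 and 2.17 Å for N2-O7 and 2.03 Å for C8-N2 at the transition state. On the migrating carbon, the forecast of 2.10 Å for C5-C8 came out 0.02 Å too short, which counts as a hit. On the ring's nitrogen-oxygen contact, the forecast of 1.95 Å for N2-O7 came out 0.22 Å too short.

Distances of different bond types are awkward to set against each other, so how is the second question to be decided? A measure per bond is needed: by bond order is meant the Wiberg bond order in the IAO basis, by charge the IAO charge, at B3LYP-D3(BJ)/def2-SVP on the data set's geometries. The calculation gives a C1-N2 bond order of 0.83 at the transition state and a C5-C8 bond order of 0.32. Counted as shares of each bond's own change, C1-N2 has made 83% of its change in bond order, and C5-C8 has made 33% of its change in bond order. The breaking bond has its share too: C8-N2 has made 68% of its change in bond order. For the nitrogen-oxygen bond, N2-O7 has made 28% of its change in bond order. Where does that place the saddle point as a whole? The calculation answers that on average the four forming and breaking bonds stand at 53% of their change in bond order, and the transition state is central.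

The answer: a barrier of 74.4 kcal/mol in electronic energy at B3LYP-D3/TZVP in the gas phase (above the separate reactants, each as the data set optimised it on its own); C1-N2 further along than C5-C8 at the transition state.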